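Bonds in play, reading `c1cc(cc([C@@H]2[C@H](OC)COC[N:4]2C2CCCCC2)c1)OC.C[CH2:6][Br:5]>>COc1cccc([C@@H]2[C@H](OC)COC[N@@+:4]2(C2CCCCC2)[CH2:6]C)c1.[Br-:5]`: N4-C6 forms and C6-Br5 breaks. The step is a halide displacement at carbon by a tertiary amine. The heterocycle of the substrate has six ring atoms: one nitrogen, one oxygen, four carbons. N4 has three carbon neighbours in the substrate and four in the product, where it bears a formal positive charge. C6 is the methylene carbon of the bromoethane, and in the product it belongs to an ethyl group on N4. Br5 stands apart there as bromide.

What is open? How high is the barrier at this one saddle point? Which kind of energy is being quoted, and how far does the number move when the kind changes? From what is it counted, and how far apart do the two counts lie?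

To have a number at all, fix the convention: numbers mean gas-phase electronic energy, counted from the isolated molecules, unless said otherwise. The origin of coordinates and energies is the neural network potential OrbMol v2. For this step that means a barrier of 29.4 kcal/mol above the separated molecules, in electronic energy. The path was traced from a single initial conformer.

Next kind of energy: free energy, with the low modes treated after Grimme. That treatment counts each vibration as something between an oscillator and a free rotor, closer to the rotor the softer the vibration. Here this step has a barrier of 44.7 kcal/mol above the isolated molecules, in free energy (298 K, 1 atm, Grimme's treatment of low modes). Free energy instead of electronic energy lifts the barrier counted from the separate molecules by 15.3 kcal/mol.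

Now the zero. Two partners react, so there are two places to count from, and every number needs its tag. The second count gives this saddle point a barrier of 34.9 kcal/mol above the partners' complex, in electronic energy. The electronic barrier is 5.5 kcal/mol higher from the complex of both partners than from the isolated molecules. The free-energy figure to file beside it is a barrier of 37.7 kcal/mol above the two partners' complex, in free energy. The potential approximates ωB97M-V/def2-TZVPD.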